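Let us start by writing the step on the board: `O=C(C(F)(F)F)[C@:3]12O[C@H:1]([CH:7]=[CH:2]1)[C:9](C(F)(F)F)=[C:5]2C(F)(F)F>>O=C(C(F)(F)F)[c:3]1o[cH:1][c:9](C(F)(F)F)[c:5]1C(F)(F)F.[CH:2]#[CH:7]`. The forecaster pictured the C2-C7 unit leaving as acetylene in one concerted event, while the five atoms C1, the oxygen, C3, C5 and C9 should flatten into a furan ring. The step drawn here, read from left to right, is a retro-Diels-Alder loss of an alkyne from a 7-oxanorbornadiene to a furan.

We go round the drawing slowly, atom by atom. The oxygen bridges C1 and C3. C3 carries the trifluoroacetyl group, and C1 carries one hydrogen. C5 and C9 each carry a trifluoromethyl group, and a double bond joins them. C2 and C7 each carry one hydrogen, and a second double bond joins those two. The drawing has two bonds that break, C3-C2 and C1-C7. On the right-hand side we see the furan ring, with C2 and C7 now joined by a triple bond in a molecule of their own.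

Now we follow the forecast, with no numbers on the board yet. The forecaster reasoned that the cost of the climb would lie mainly in stretching two carbon-carbon single bonds while the new pi bonds would be only partly formed. The forecaster judged that the three electron-withdrawing substituents would do little to lower the barrier. Acetylene was thought to be a poor partner in both directions. The two breaking bonds should be stretched to comparable lengths, though not to identical ones. The forecaster argued that the trifluoroacetyl group on C3 could stabilize developing radical or partial charge character. C3-C2 should therefore be the longer of the two. With only a hydrogen on C1, C1-C7 should stay the shorter. The forecaster reasoned that much bond stretching would have to come before the furan ring and the triple bond could be realised. The transition state should then sit centrally between reactant and products, and neither clearly early nor clearly late.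

We turn to the calculation, and first we fix our terms: by bond order is meant the Wiberg bond order in the IAO basis, by charge the IAO charge, at B3LYP-D3(BJ)/def2-SVP. The calculation locates a saddle point with a single imaginary frequency of 555i cm-1. The path runs in one stage. Looking at the motion across that saddle point, C3-C2 makes up 37% of the stretching of the two breaking bonds in the imaginary mode, and C1-C7 makes up 63% of the stretching of the two breaking bonds in the imaginary mode.

Next we take the geometry, bond by bond. The reactant has C3-C2 at 1.55 Å at the reactant end of the path and C1-C7 at 1.55 Å. The optimised transition state has C3-C2 at 2.25 Å at the transition state. The forecast of 2.25 Å for C3-C2 was exactly right, which counts as a hit. For the other breaking bond, the same structure has C1-C7 at 2.02 Å. The forecast of 2.15 Å for C1-C7 was 0.13 Å too long, which counts as a hit. Side by side, C1-C7 at the transition state, 2.02 Å, is shorter than C3-C2, 2.25 Å.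

Lengths are one ruler, and bond orders are another. The two breaking bonds stand with C3-C2 with a bond order of 0.33 at the transition state and C1-C7 with a bond order of 0.46. Around the ring we read C3-C5 with a bond order of 1.24, C9-C1 with a bond order of 1.22 and C5-C9 with a bond order of 1.52. Between the two departing carbons stands C7-C2 with a bond order of 2.46. On those same carbons the charges start with -0.15 e on C7 at the reactant end of the path and -0.14 e on C2, and the transition state carries -0.20 e on C7 at the transition state and -0.17 e on C2.

How far along the path are we at this point? C3-C2 has covered 66% of the way to its product bond order, and C1-C7 has covered 53% of the way to its product bond order. On average the two breaking bonds stand at 59% of their change in bond order. On the look of this structure, the blind forecast that the transition state would be central holds: the transition state is central.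

That leaves the energy, the last item on our board. Energies are given in electronic energy at ωB97X-D/def2-SVP//B3LYP-D3(BJ)/def2-SVP in the gas phase, unless something else is named, and a barrier is counted from the reactant at its lowest located minimum. The balance between the two sides of the drawn equation comes to an 18.8 kcal/mol reaction energy in electronic energy between the separate, relaxed molecules of the two sides at ωB97X-D/def2-SVP//B3LYP-D3(BJ)/def2-SVP in the gas phase. For the climb to the transition state, the calculation gives a barrier of 41.0 kcal/mol in electronic energy above the reactant at its lowest located minimum at ωB97X-D/def2-SVP//B3LYP-D3(BJ)/def2-SVP in the gas phase. The blind forecast of 33.0 kcal/mol for the barrier in electronic energy above the reactant at its lowest located minimum at ωB97X-D/def2-SVP//B3LYP-D3(BJ)/def2-SVP in the gas phase was 8.0 kcal/mol too low.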